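Student: What happens, bond by bond, when these two molecules react: `COc1cccc(C[C:1]#[CH:9])c1.C[S:4][OH:6]>>COc1cccc(C[C:1](=[CH2:9])[S@@:4](C)=[O:6])c1`?

Tutor: Good question, so let us go slowly and start with the bonds that have to be made and broken. C9-H6 and C1-S4 form, and O6-H6 breaks. Those changes touch five atoms: C1, C9, S4, O6 and H6. Now see where these atoms sit. In the alkyne `[CH:9]#[C:1]Cc1cccc(OC)c1`, C9 is the terminal carbon and carries one hydrogen. C1 is the inner carbon of the triple bond, and it carries a methylene group linked to a benzene ring with a methoxy group. In the second reactant `C[S:4][OH:6]`, S4 carries a methyl group and O6, and O6 carries H6. Now read the right side of the arrow, the product `[CH2:9]=[C:1](Cc1cccc(OC)c1)[S@@:4](C)=[O:6]`. There C9 is a methylene end with two hydrogens, the former H6 among them. C1 carries S4 and the methylene group from the alkyne, and O6 remains on S4 as the sulfoxide oxygen. C9-C1, a triple bond on the left, is drawn as a double bond on the right, and S4-O6 goes from a single to a double bond. The step drawn here, read from left to right, is a syn addition of a sulfenic acid to an alkyne over five centres, giving the vinyl sulfoxide.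

The structures leave open where the transition state lies, how high it stands and how the bonds move relative to one another. For the numbers, note that what follows is electronic energy at B3LYP-D3(BJ)/def2-SVP in the gas phase wherever nothing else is named, with each barrier counted from the complex of the two partners. For the bonds, bond orders are Wiberg bond orders in the IAO basis.

Take C9-H6, C1-S4 and O6-H6 as the bonds to watch along the way: at 4% of the stretch of the path in which the bonds change the electronic energy at B3LYP-D3(BJ)/def2-SVP in the gas phase is 5.7 kcal/mol above the complex of the two partners, with C9-H6 at 1.89 Å (bond order 0.07), C1-S4 at 2.80 Å (0.07), O6-H6 at 0.99 Å (0.79).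

Where does the transition state lie? The transition state is reached at 51% of the stretch of the path in which the bonds change. How far have the bond changes come there? Judged by how far the bond changes have come at the transition state, 40% on average (under 40% early, over 60% late), the transition state is central; the per cent of the stretch says where it lies on the way, which is another measure. And how high does it stand? The calculation finds a 14.8 kcal/mol barrier at B3LYP-D3(BJ)/def2-SVP in the gas phase, in electronic energy, above the complex of the two partners. Beside that figure stands an 18.4 kcal/mol barrier at ωB97M-V/def2-TZVP//B3LYP-D3(BJ)/def2-SVP in the gas phase, in electronic energy, above the complex of the two partners.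

Do O6-H6 and C9-H6 change together or one after the other? Along the path O6-H6 and C9-H6 change together. At the transition state, O6-H6 and C9-H6 are about equally far along. And where on the stretch does each of the three bonds reach its midpoint? C9-H6 is half changed at 54% of the stretch of the path in which the bonds change, O6-H6 is half changed at 54% of that stretch, and C1-S4 is half changed at 53% of that stretch. As for the profile, the path runs in one stage.

Now look at C9-H6, C1-S4 and O6-H6 once more: at 99% of the stretch of the path in which the bonds change the electronic energy at B3LYP-D3(BJ)/def2-SVP in the gas phase is 11.4 kcal/mol below the complex of the two partners, with C9-H6 at 1.10 Å (bond order 0.89), C1-S4 at 2.00 Å (0.76), O6-H6 at 1.97 Å (0.05).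

From the point at 99% of that stretch the energy has 5.4 kcal/mol yet to fall to the minimum at the product end of the path. The calculation gives a -16.8 kcal/mol reaction energy at B3LYP-D3(BJ)/def2-SVP in the gas phase, in electronic energy, between the minima at the two ends of the path.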